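A: In `C1CN(C)CCN1Cc1c[c:1]c(cc1C(F)(F)F)N(C(=O)N1C[C@@H](CC1)C#Cc1n2ncccc2nc1)C[CH:3]=[CH2:5]>>C1CN(C)CCN1Cc1c(cc2[c:1]([C@@H:3]([CH2:5])CN2C(=O)N2C[C@@H](CC2)C#Cc2cnc3n2nccc3)c1)C(F)(F)F`, C3-C1 has to form, and C5-C3 becomes a single bond. No bond has to break.

B: What sits on these atoms?

A: In the reactant, C1 is the ring carbon with the unpaired electron. One neighbour is a ring carbon bearing hydrogen, and the other is the ring carbon bearing the nitrogen. That nitrogen carries a carbonyl group and the allyl group, whose methylene links it to C3. C5 is the terminal methylene carbon.

B: Which atoms lie between C1 and C3?

A: The ring carbon bearing the nitrogen, the nitrogen and the methylene. The reaction is a five-membered ring closure by an aryl radical onto an allyl group.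

B: And C5 in the product?

A: It is a methylene carbon bearing the unpaired electron, attached to C3.

B: How long is C3-C1 at the saddle, and how long is C5-C3 there?

A: The computed structure shows C3-C1 at 2.33 Å in the transition structure and C5-C3 at 1.34 Å at the saddle.

B: Set C5-C3 beside its values on the two sides.

A: The calculation yields C5-C3 of length 1.33 Å at the reactant end of the path and C5-C3 at 1.48 Å at the path's product end.

B: And the new bond in the product?

A: The computed geometry shows a C3-C1 length of 1.52 Å at the path's end.

B: What is the barrier?

A: For the energies, barriers start from the minimum on the reactant side, in gas-phase electronic energy. The origin of structures and energies is OrbMol v2, which is a neural network potential. The step has a 1.2 kcal/mol barrier. The path was followed from a single starting conformer.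

B: And the balance between the two sides?

A: The step comes with a -35.7 kcal/mol reaction energy, from the first minimum to the last. The potential stands in for ωB97M-V with def2-TZVPD.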